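Look at what is drawn on the board, class: `o1[n+](c(c(n1)C[OH:9])C)[O-].c1cc(cc[n+:6]1[C:4](=O)C(C)C)N1CCCC1.O=C(C)[O-:2]>>[C:4]([O:9]Cc1c(C)[n+]([O-])on1)(=O)C(C)C.[OH:2]C(=O)C.c1(N2CCCC2)cc[n:6]cc1`. The step is an acyl transfer from an acyl pyridinium ion to an alcohol, with a carboxylate taking the proton. What can you read off the drawing? On the left, H9 sits on O9 in the hydroxyl group of the substrate. C4 is the carbonyl carbon of the isobutyryl pyrrolidinopyridinium, bonded to the ring nitrogen N6, which carries the formal positive charge. O2 is the acetate oxygen with the formal negative charge. On the right, the ester has O9 bonded to C4, acetic acid has the former H9 on O2, and N6 is a neutral ring nitrogen. So O9-C4 and H9-O2 form, while C4-N6 and O9-H9 break.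

What would you forecast from that? The forecaster was given the structures, the bonds that change, the method and what was asked, but no number. The forecaster expected a tight ion pair, with acetate held close to the cation. The forecaster reasoned that reaching the transition state should cost some of that contact. The forecaster judged that a strong base and an exothermic step should help the barrier, and that the reorganising ion pair should make it cost something. The forecaster thought the electron-poor ring should make the hydroxyl group more acidic. It expected substantial proton transfer to the strongly basic acetate, with O9-H9 stretched well beyond its normal length. The forecaster reasoned that the acyl carbon should be weakly bound to the pyridine in the cation. It expected C4-N6 to be clearly elongated as C4 pyramidalises, and short of broken.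

Now the calculation. The neural network potential OrbMol v2 produced both energies and geometries. The potential was trained to match ωB97M-V with def2-TZVPD. The electronic energies were corrected by a small network trained on like steps at the potential's target DFT level. Barriers are counted from the minimum on the reactant side, in gas-phase electronic energy; at the start of the path the molecules lie together as one complex.

How high is the step? The climb gives a barrier that comes to 5.7 kcal/mol, and the blind guess of 11.0 kcal/mol for the barrier turned out 5.3 kcal/mol too high. Beside it stands a -17.5 kcal/mol reaction energy from the first minimum to the last, the products staying together as one complex. The start is one located arrangement of the partners, in one conformer, which need not be the lowest.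

What does the transition state look like? GFN2-xTB supplied the Wiberg bond orders. For the two bonds that form, you read O9-C4 with a bond order of 0.27 at the transition state and H9-O2 with a bond order of 0.48. The two that break come with C4-N6 with a bond order of 0.86 and O9-H9 with a bond order of 0.35.

Now the lengths, and the new bonds come up for inspection here. Set side by side, you have an O9-C4 separation of 2.03 Å at the transition state and O9-C4 at 1.37 Å at the path's product end. The proton's new partner gives H9-O2 measuring 1.17 Å at the saddle and H9-O2 at 0.98 Å at the path's product end.

And the bond to the ring nitrogen? The calculation returns C4-N6 measuring 1.46 Å at the reactant end. Across from it stands C4-N6 at 1.51 Å at the saddle point, and the forecast of 1.90 Å for C4-N6 turned out 0.39 Å too long.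

What about the hydroxyl bond? The optimised structures give O9-H9 at 1.01 Å in the path's first minimum. Opposite it you find O9-H9 of length 1.25 Å at the transition state, and the guess of 1.25 Å for O9-H9 turned out right to the printed digit. Zero-point energy is not part of the electronic energies, and a hydrogen moves in this step. At the end of this path the pyridine has left the carbon; a shallow tetrahedral adduct on the way is not ruled out at the reference level.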